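`[Rh+2:6]<-1<-2<-3<-4(<-[c]5(C)[c-]4([c]3(C)[c]1(C)[c]25C)C)(<-[n:1]1c(c(COc2cnc(OC)cc2C=O)ccc1)-c1[cH:3]cn[nH]1)[O:4]C(C)=[O:2]>>[Rh+2:6]<-1<-2<-3<-45(<-[n:1]6cccc(COc7cnc(OC)cc7C=O)c6-c6[nH]nc[c:3]65)(<-[c]5([c]4([c]3([c]2([c-]51C)C)C)C)C)<-[O:4]=C(C)[OH:2]` At the far end of the drawing a pyridine ring carries a methoxy group and a formyl group, and an ether oxygen links it through a methylene to a second pyridine ring. Beside the methylene-bearing carbon of that ring sits a pyrazole with one ring nitrogen bearing hydrogen, and the pyridine nitrogen N1 is bonded to Rh6. In the starting complex Rh6 holds pentamethylcyclopentadienyl and acetate. O4 is the acetate oxygen on the metal, O2 is its free partner, and C3 of the pyrazole holds H3. At the start C3 is within reach of Rh6, a contact that is not drawn. As drawn, Rh6-C3 and H3-O2 form, and C3-H3 breaks. The step is a carbon-hydrogen cleavage at rhodium in which a bound carboxylate takes the hydrogen. The complex is a cation with one charge, computed without a counterion. The neural network potential OrbMol v2 produced the coordinates and energies.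

A blind forecast came first, made from the drawing, the kind of step and a note on the starting form, with no number in view. The forecaster read the metal as an electron-poor cationic centre, with N1 anchoring the substrate and O2 free to act as an internal base. With the electron-rich C3 already touching Rh6, the start looked preorganised: no ligand had to leave, and the main costs were turning the pyrazole towards the plane of the pyridine against the neighbouring aryloxymethyl group and swinging O2 towards H3. The saddle point was pictured as a concerted transfer through a six-membered ring, with the nucleophilic carbon and the cationic metal leaving Rh6-C3 almost fully formed. C3-H3 was taken to be clearly stretched, the proton about midway or still somewhat nearer to carbon. For the overall energy, the forecaster set the strong rhodium-aryl bond and the new five-membered metallacycle against the loss of anionic acetate, now a weaker neutral acid held through its carbonyl oxygen. A weak contact from the acid's hydroxyl and a penalty for planarising the biaryl left the forecast slightly uphill.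

OrbMol v2 aims to copy ωB97M-V/def2-TZVPD; a small network taught at this level on like steps corrected its electronic energies. The barrier counts from the form with one free carboxylate arm, not from the chelate. Numbers mean gas-phase electronic energy, measured from the first minimum. The calculation finds a climb of 14.8 kcal/mol to the saddle point. The barrier is that of a single initial conformer. On the barrier the forecaster said 12.5 kcal/mol, which is 2.3 kcal/mol too low. The step ends 6.0 kcal/mol above its start, leaving a barrier that comes to 8.8 kcal/mol for the way back. The guess for the end minus the start, 1.0 kcal/mol, lay 5.0 kcal/mol too low. Electronic energies hold no zero-point energy, while a hydrogen moves in this step.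

Rh6-C3 passes from 2.50 Å before the step to 2.20 Å in the transition state and to 2.04 Å after the step. For Rh6-C3 in the transition structure the forecast stood at 2.21 Å, 0.01 Å too long. C3-H3 is 1.08 Å before the step and 1.38 Å in the transition structure. For C3-H3 in the transition state the forecast came to 1.35 Å, 0.03 Å too short. H3-O2 is 1.25 Å at the saddle point and 0.99 Å after the step. The angle C3-H3-O2 is 175° in the transition state. At the saddle point Rh6-O4 is 2.11 Å; it is 2.06 Å before the step and 2.17 Å after the step. Rh6-N1 reads 2.12 Å in the transition state, against 2.13 Å before the step and 2.12 Å after the step. At the saddle point the angle N1-Rh6-C3 is 79°, after the step 78°. At the saddle point the angle O4-Rh6-C3 comes to 97°. The remaining steps of the cycle were not calculated.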